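Look at what sits around the reacting atoms in `c1(ccccc1[CH2:7][CH:9]=[CH2:4])NCC1=NCCN1.C1(=O)[N:5](C(c2ccccc21)=O)[O:8]>>N1=C(CNc2ccccc2[CH:7][CH:9]=[CH2:4])NCC1.c1cc2C([N:5](C(=O)c2cc1)[OH:8])=O`. On the left you have the substrate. C7 is a methylene carbon with two neighbours: a benzene ring on one side and, on the other, C9, which carries a double bond to the terminal carbon C4. H7 is one of the two hydrogens on C7. Now the rest of that molecule. The benzene ring bears, on the adjacent ring carbon, a nitrogen, and this nitrogen is linked through a methylene group to a five-membered ring holding two nitrogens. What about the other reactant, the phthalimide oxyl? There O8 is drawn with an unpaired electron and sits on N5, and N5 stands between two carbonyl groups. On the right of the arrow, C7 is the carbon drawn with the unpaired electron, and O8 carries the former H7.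

What has to change? H7-O8 forms and C7-H7 breaks.

In kind, the step is a hydrogen atom transfer to the phthalimide N-oxyl radical.

That leaves you with some open questions. How long are these two bonds at the saddle point? Does N5-O8 change its length between the two sides? Does C4-C9, right next to C7, show anything? How large is the barrier, and where does the step come out?

Begin with the substrate, where you find C7-H7 at 1.10 Å at the reactant end of the path. The transition state has lengths of 1.31 Å for H7-O8 and 1.28 Å for C7-H7. Next comes H7-O8 measuring 0.98 Å at the product end.

Now turn to N5-O8, which you see drawn as a single bond on both sides. What do the numbers say? The computation finds N5-O8 measuring 1.25 Å at the start of the path, N5-O8 measuring 1.31 Å in the transition structure and N5-O8 measuring 1.36 Å at the product end.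

Then C4-C9, drawn as a double bond on both sides. What do you find there? The optimised structures show C4-C9 at 1.32 Å at the start of the path, C4-C9 measuring 1.33 Å at the transition state and C4-C9 measuring 1.36 Å at the product end of the path.

So to the energies. For these, the scale is gas-phase free energy (low modes after Grimme, at 298 K and 1 atm), from the partners' complex.

Both energies and geometries are those of OrbMol v2 (a neural network potential). The potential approximates ωB97M-V/def2-TZVPD. The electronic energies were corrected by a small network taught on similar steps at the potential's target DFT level.

How high is the climb, then? For this hydrogen transfer you get a barrier of 15.3 kcal/mol. And the balance of the whole step? Here you have an energy change of -5.1 kcal/mol between the minima at either end, where the products lie together as one complex. The barrier counts from a single conformer and arrangement of the partners, and a lower one may exist. Thermal terms were taken from the uncorrected potential.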